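`[CH2:6]=[N+:5]=[N-:4].CCN(C)[C:2]#[N:3]`

Which bonds among C2, N3, N4, N5 and C6 have to be made and broken in `[CH2:6]=[N+:5]=[N-:4].CCN(C)[C:2]#[N:3]>>CCN(C)[C:2]1=[N:3][N:4]=[N:5][CH2:6]1`?

As drawn, from left to right, this step is a 1,3-dipolar cycloaddition of a diazo compound to a nitrile.

Two bonds form, C6-C2 and N4-N3. Every atom keeps the neighbours it has on the left of the arrow, so nothing breaks outright, and the other changes are changes of bond order.

What are the two molecules? The first is diazomethane, a chain of three heavy atoms. C6 at one end carries two hydrogens, N5 in the middle carries the formal positive charge, and N4 at the other end carries the formal negative charge. The chain is drawn with two double bonds, C6-N5 and N5-N4. The second molecule is a nitrile with an amino group on its carbon. C2 is triply bonded to N3, which carries nothing else, and the other bond of C2 goes to an amino nitrogen bearing one ethyl and one methyl group.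

Which end joins which? C6, the carbon end of the diazo unit, bonds to C2, the nitrile carbon. N4, the nitrogen end, bonds to N3, the nitrile nitrogen.

What becomes of the old bonds? C6-N5 drops to a single bond. C2-N3 drops from a triple to a double bond. N5-N4 is drawn double on both sides of the arrow.

What is new in the product? It has a five-membered ring of two carbons and three nitrogens in a row, and it carries no formal charges. C6 is now a ring methylene group with the same two hydrogens, and C2 is a ring carbon bearing the amino group, whose ethyl and methyl groups take part in no bond change.

On geometries from B3LYP-D3(BJ)/def2-SVP throughout: electronic energies in the gas phase, with barriers from the separated molecules.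

+2.2 kcal/mol: by so much this step's barrier moves from B3LYP-D3(BJ)/def2-SVP, 18.1 kcal/mol, to B3LYP-D3(BJ)/def2-TZVP, 20.3 kcal/mol.

For that change the class's median is +3.2 kcal/mol over 47 steps computed alike; eight of ten lie between +2.3 kcal/mol and +7.0 kcal/mol; this step lies under the lower end of that span.

Add the class's median to a barrier at B3LYP-D3(BJ)/def2-SVP: in eight of ten or more of these steps the sum lay within 3.8 kcal/mol of the barrier at B3LYP-D3(BJ)/def2-TZVP; on a next step of the class allow for as much.

For this step the sum is 21.3 kcal/mol and the barrier at B3LYP-D3(BJ)/def2-TZVP 20.3 kcal/mol: 1.0 kcal/mol apart, within the allowance; the allowance is the longer of the span's two sides, so a step beyond the span's nearer end can still lie within the allowance; with nothing added the two barriers lie 2.2 kcal/mol apart; this step is one of the 47 steps counted.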